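Student: Take `C[C:9]([C:6](O)=[CH2:5])=[C:3](N)N>>C[C@:9]12[CH2:5][C:6]1(O)[C:3]2(N)N`: which bonds between C3, C5, C6 and C9 have to be made and broken, and how high is the barrier of this step?

Tutor: The steps classed with this one are steps that start from one molecule, taken from a public data set and computed anew; they share one pattern of bonds with it: two carbon-carbon bonds form and two carbon-carbon double bonds become single bonds. Membership goes by the changing bonds and by which of them share an atom, not by what else the molecule bears; the largest member has 9 non-hydrogen atoms. Here C3-C6 forms and C9-C5 forms, while C3-C9 drops to a single bond and C6-C5 drops to a single bond; no bond breaks. The reactant is a diene, an open chain of four carbons: C5 is a terminal methylene, double-bonded to C6; C6 carries a hydroxyl group and is singly bonded to C9; C9 carries a methyl group and is double-bonded to C3; C3 carries two amino groups. Each new bond joins a chain end to the inner carbon it was not bonded to in the reactant. What is new in the product is a pair of three-membered carbon rings sharing the bond between C6 and C9: one ring closes through C5, the other through C3. C6 now bears three carbons and the hydroxyl group, C9 three carbons and the methyl group, and C3 and C5 two carbons each, beside the two amino groups on C3 and the two hydrogens on C5.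

Geometries from B3LYP-D3(BJ)/def2-SVP; on them electronic energies in the gas phase, barriers from the minimum at the reactant end of the path. The barrier of this step: 81.5 kcal/mol at M06-2X/def2-TZVP; 81.9 kcal/mol at ωB97M-V/def2-TZVP; the move, +0.4 kcal/mol. Among the 53 steps of its class computed alike the median move is -0.8 kcal/mol; between -2.1 kcal/mol and +1.3 kcal/mol lie eight of ten: this step lies inside that span. The class's median move, -0.8 kcal/mol, is smaller than the allowance, so it is the allowance that counts; what carries over to a next step computed alike is the barrier at M06-2X/def2-TZVP plus the class's median, with an allowance of 2.1 kcal/mol, as an estimate of the barrier at ωB97M-V/def2-TZVP: in the class itself that held for eight of ten or more of the steps. With nothing added this step's barrier at M06-2X/def2-TZVP lies 0.4 kcal/mol from the one at ωB97M-V/def2-TZVP; the class's median brings it to 80.7 kcal/mol, which is 1.2 kcal/mol off: within the allowance; here the barrier at M06-2X/def2-TZVP taken as it is lies nearer than the sum. This step is one of the 53 steps counted.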